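`N#C[C:6]1=[CH:8]C[CH:1]=[CH:9]1.FC(F)(F)[CH:5]=[O:7]`

Two groups sit on the reacting atoms as drawn, a cyano group on C6 and a trifluoromethyl group on C5, in `N#C[C:6]1=[CH:8]C[CH:1]=[CH:9]1.FC(F)(F)[CH:5]=[O:7]>>N#C[C:6]1=[CH:9][C@H:1]2C[C@@H:8]1[C@H:5](C(F)(F)F)[O:7]2`. The step drawn here, read from left to right, is a hetero-Diels-Alder reaction of a diene with a heterodienophile.

What are the two molecules? The diene, `N#C[C:6]1=[CH:8]C[CH:1]=[CH:9]1`, is a cyclopentadiene, a five-membered carbon ring. C8 and C6 share one double bond, C9 and C1 share the other, and the single bond C6-C9 links them, giving the diene chain C8, C6, C9, C1. A methylene carbon closes the ring between the two termini, C8 and C1. Of the two inner diene carbons, C6 bears the cyano group and C9 bears hydrogen. The heterodienophile, `[O:7]=[CH:5]C(F)(F)F`, is trifluoroacetaldehyde. Its aldehyde carbon C5 has a double bond to O7 and bears hydrogen and the trifluoromethyl group.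

Which bonds change? Two bonds form. C8-C5 forms at the terminus beside C6, and C1-O7 forms at the terminus beside C9. C6-C9 rises to a double bond. C8-C6 drops to a single bond, C9-C1 drops to a single bond, and C5-O7 drops to a single bond. At the saddle point the reacting atoms C8, C6, C9, C1, O7 and C5 form a ring of six atoms, and the transition state is exo.

What is new in the product? `N#C[C:6]1=[CH:9][C@H:1]2C[C@@H:8]1[C@H:5](C(F)(F)F)[O:7]2` is a bicycle. C1 and C8 are its bridgeheads, linked by the methylene carbon, by the alkene carbons C6 and C9, and by a new bridge of O7 and C5. The cyano group now sits on an alkene carbon, and C5 is a ring carbon bearing the trifluoromethyl group.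

On geometries from B3LYP-D3(BJ)/def2-SVP throughout: electronic energies in the gas phase, with barriers from the separated molecules. At B3LYP-D3(BJ)/def2-SVP this step's barrier is 9.9 kcal/mol, at B3LYP-D3(BJ)/def2-TZVP 14.9 kcal/mol: a move by +5.0 kcal/mol. The 638 steps of its class computed alike show +3.9 kcal/mol in the median for that change, eight of ten between +3.0 kcal/mol and +4.9 kcal/mol: this step lies over the upper end of that span. What to allow for on a next step of this class computed alike: 1.0 kcal/mol around the barrier at B3LYP-D3(BJ)/def2-SVP with the class's median added, as in eight of ten or more of these steps. For this step the sum did not come within the allowance: 13.8 kcal/mol, 1.1 kcal/mol from its barrier at B3LYP-D3(BJ)/def2-TZVP.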